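A: The forecaster had the structures to look at and no number of the calculation. The step as drawn is `CC[C:1]([O:5][CH2:6][CH:4]=[CH2:9])=[S:3]>>CC[C:1](=[O:5])[S:3][CH2:9][CH:4]=[CH2:6]`.

B: What can anyone read off that drawing?

A: On the left, S3 is double-bonded to C1, and C1 also carries an ethyl group and O5. O5 bears the allyl chain through C6, and C4 links C6 to the terminal C9. On the right, S3 carries the chain through C9, and C1 has its double bond to O5. S3-C9 forms and O5-C6 breaks. C4-C9 drops to a single bond, and C6-C4 rises to a double bond. S3-C1 drops to a single bond, and C1-O5 rises to a double bond. The step drawn here, read from left to right, is a concerted [3,3] rearrangement of an O-allylic thiono compound to the S-allylic thiolo compound.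

B: Which atoms make up the ring?

A: Count from S3: C1, O5, C6, C4 and C9, with the bond S3-C9 closing the count. The reacting atoms form a ring of six atoms. No bond of the ethyl group on C1 is drawn as changing.

B: Good. What did the forecaster make of the driving force?

A: The forecaster argued that the carbon-oxygen double bond of the product should be far stronger than the carbon-sulfur double bond it replaces. A step that strongly exergonic should resemble the reactant at its transition state, so the forecaster judged that transition state to be early.

B: And the two bonds that change partners?

A: The forecaster expected O5-C6 to be stretched only moderately beyond a normal carbon-oxygen single bond. It expected S3-C9 to stay long, because the large radius of sulfur and its diffuse orbitals should let bonding begin at a considerable distance.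

B: What was supposed to set the barrier?

A: The forecaster thought the barrier would be governed by the intrinsic cost of loosening the carbon-oxygen bond. A weak bond breaking and a soft sulfur accepting the allyl terminus should keep that cost down.

B: Then on to the calculation. What kind of point is the saddle?

A: The optimised structure has a single imaginary frequency of 449i cm-1. Its six reacting atoms lie in a chair. Along the path the bonds change in one stage.

B: Take the breaking bond.

A: The path opens with O5-C6 measuring 1.44 Å at the reactant end of the path, and next comes O5-C6 measuring 1.88 Å at the transition state. The forecast of 2.02 Å for O5-C6 came out 0.14 Å too long, which counts as a hit.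

B: The forming one?

A: S3-C9 closes the path with S3-C9 measuring 1.84 Å at the product end of the path, and the saddle point has S3-C9 measuring 2.59 Å at the transition state. The forecast of 2.60 Å for S3-C9 came out 0.01 Å too long, which counts as a hit. For what comes next, bond orders are Wiberg bond orders in the IAO basis and charges are IAO charges, at B3LYP-D3(BJ)/def2-SVP.

B: Then how far have the bonds come?

A: The two drawn as forming and breaking show an S3-C9 bond order of 0.29 at the transition state and an O5-C6 bond order of 0.45. Around the carbonyl end of the ring the computed values are a C1-O5 bond order of 1.43 and an S3-C1 bond order of 1.43. Along the allyl chain they are a C6-C4 bond order of 1.34 and a C4-C9 bond order of 1.58. S3-C9 stands at 29% of its change in bond order, and O5-C6 stands at 50% of its change in bond order. At the transition state, S3-C9 is less advanced than O5-C6. On average the two forming and breaking bonds stand at 40% of their change in bond order at the transition state. The blind forecast that the transition state would be early holds: this is an early transition state.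

B: What do the two heteroatoms carry?

A: For O5 the calculation sets a charge of -0.29 e on O5 at the reactant end of the path beside a charge of -0.39 e on O5 at the transition state. For S3 it sets a charge of -0.19 e on S3 at the reactant end of the path beside a charge of -0.18 e on S3 at the transition state.

B: That leaves the energies.

A: Here energies are given in free energy (harmonic, 1 M) at ωB97M-V/def2-TZVP//B3LYP-D3(BJ)/def2-SVP in the gas phase, unless something else is named, and a barrier is counted from the reactant at its lowest located minimum. Between the two sides stands a -15.1 kcal/mol reaction energy in free energy (harmonic, 1 M) between the separate, relaxed molecules of the two sides at ωB97M-V/def2-TZVP//B3LYP-D3(BJ)/def2-SVP in the gas phase.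

B: And the climb?

A: The climb comes out as a barrier of 33.6 kcal/mol in free energy (harmonic, 1 M) above the reactant at its lowest located minimum at ωB97M-V/def2-TZVP//B3LYP-D3(BJ)/def2-SVP in the gas phase. The blind forecast of 25.0 kcal/mol for the barrier in free energy (harmonic, 1 M) above the reactant at its lowest located minimum at ωB97M-V/def2-TZVP//B3LYP-D3(BJ)/def2-SVP in the gas phase came out 8.6 kcal/mol too low.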